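The forecaster's opening thought went to the step as drawn: `C/[N+:1]([CH2-:2])=[CH:5]/C.CO[C:7]#[C:6]C>>CO[C:7]1=[C:6](C)[C@@H:5](C)[N:1](C)[CH2:2]1`. The step drawn here, read from left to right, is a 1,3-dipolar cycloaddition of an azomethine ylide to an alkyne. Partner A is `[CH2-:2]/[N+:1](C)=[CH:5]\C`, which bears N1, C2 and C5, and partner B is `C[C:6]#[C:7]OC`, which bears C6 and C7.

A sceptic wants the drawing read with care before anything is estimated. Partner A is drawn with a positive charge on N1 and a negative charge on C2, its methylene end. C5 carries a methyl group and is drawn doubly bonded to N1. In partner B, C6 carries a methyl group, C7 carries the methoxy group, and C6-C7 is drawn as a triple bond. The product joins C2 to C7 and C5 to C6, so a five-membered ring closes through N1, C2, C7, C6 and C5. C5-N1 drops to a single bond, and C6-C7 is drawn double in the ring.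

What can be guessed from that alone? The forecaster reasoned that C2 would be the most nucleophilic carbon of partner A. It reasoned that the methoxy group would leave C7 as the electron-poor carbon of partner B. From this pairing the forecaster expected C2-C7 to be the shorter of the two forming bonds at the transition state. C5-C6 should stand longer because both of its carbons bear a methyl group.

How high should the climb be? The forecaster judged partner A to be very reactive and partner B to be unactivated. It reasoned that the orbital match would be only moderate. That moderate match should set the height of the barrier above the complex of the two partners.

And where on the path should the transition state stand? The forecaster argued that so strongly exergonic a ring closure should keep the transition state from being late. It concluded that the transition state would be central overall.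

Each of these claims needs its own check, and distances are the plainest place to start. Take the contact between the methylene end and the oxygen-bearing carbon. The optimised saddle point has C2-C7 at 2.38 Å at the transition state. The forecast of 2.15 Å for C2-C7 came out 0.23 Å too short. What about the contact at the other end of partner A? The same structure has C5-C6 at 2.70 Å. The forecast of 2.45 Å for C5-C6 came out 0.25 Å too short. These distances need a scale. In the ring itself the calculation has C2-C7 at 1.50 Å at the product end of the path and C5-C6 at 1.52 Å.

A distance by itself leaves a question open: how much bond is present at that point? For an answer in numbers, bond orders are Wiberg bond orders in the IAO basis and charges are IAO charges, at B3LYP-D3(BJ)/def2-SVP. The saddle point carries a C2-C7 bond order of 0.21 at the transition state and a C5-C6 bond order of 0.15. Inside the partners the same structure has a C5-N1 bond order of 1.36, a C2-N1 bond order of 1.31 and a C6-C7 bond order of 2.49. Set against the whole path, C2-C7 has made 21% of its change in bond order, and C5-C6 has made 15% of its change in bond order. On average the two forming bonds stand at 18% of their change in bond order, and the structure has a synchronicity of 0.84 at the transition state. Where, then, does the saddle point stand on the path? The blind forecast that the transition state would be central does not hold: the transition state is early.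

Which pair of frontier orbitals lies closer in energy? Partner A has the HOMO of partner A at -4.1 eV at B3LYP-D3(BJ)/def2-SVP and the LUMO of partner A at 0.2 eV at B3LYP-D3(BJ)/def2-SVP. Partner B has the HOMO of partner B at -6.2 eV at B3LYP-D3(BJ)/def2-SVP and the LUMO of partner B at 1.5 eV at B3LYP-D3(BJ)/def2-SVP. The gap from the HOMO of partner A to the LUMO of partner B at B3LYP-D3(BJ)/def2-SVP, 5.6 eV, is smaller than the gap from the HOMO of partner B to the LUMO of partner A at B3LYP-D3(BJ)/def2-SVP, 6.3 eV. Does charge cross between the partners by the saddle point? Checking both sides, partner A has given up 0.17 e of charge at the transition state, and partner B has taken up 0.17 e of charge at the transition state.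

Only now can the height of the climb be asked about, and a height needs a stated convention. Here unless something else is named, an energy here is a free energy (low modes after Grimme, 1 M) at ωB97M-V/def2-TZVP on geometries from B3LYP-D3(BJ)/def2-SVP in the gas phase and a barrier is counted from the complex of the two partners. How many stages does the path have? The path has a single stage. Between its ends stands a -79.5 kcal/mol reaction energy at ωB97M-V/def2-TZVP//B3LYP-D3(BJ)/def2-SVP in the gas phase, in free energy (low modes after Grimme, 1 M), between the minima at the two ends of the path. What does a continuum medium do to the climb? At B3LYP-D3(BJ)/def2-SVP, in electronic energy, the SMD (solvation model based on density) continuum model of toluene in place of the gas phase raises the barrier, counted from the separated molecules, by 1.4 kcal/mol. With the other solvent, at B3LYP-D3(BJ)/def2-SVP, in electronic energy, the SMD (solvation model based on density) continuum model of acetonitrile in place of the gas phase raises the barrier, counted from the separated molecules, by 2.2 kcal/mol. Does the height depend on the choice of functional? One set of structures, the saddle point and the minima on both sides as optimised at B3LYP-D3(BJ)/def2-SVP, gives a barrier in free energy (low modes after Grimme, 1 M) above the complex of the two partners in the gas phase of 9.6 kcal/mol at B3LYP-D3(BJ)/def2-SVP, 8.3 kcal/mol at B3LYP-D3(BJ)/6-31G(d), 9.2 kcal/mol at M06-2X/6-311+G(d,p), 11.3 kcal/mol at ωB97X-D/6-311+G(d,p) and 9.7 kcal/mol at ωB97M-V/def2-TZVP. The blind forecast of 17.0 kcal/mol for the barrier in free energy (low modes after Grimme, 1 M) above the complex of the two partners at ωB97M-V/def2-TZVP//B3LYP-D3(BJ)/def2-SVP in the gas phase came out 7.3 kcal/mol too high.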